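The bonds that have to be made and broken are read from the labelled reaction `O=[c:8]1[o:5][c:7](-c2ccc(OC(F)(F)F)o2)[n:6][s:3]1>>O=[C:8]=[O:5].FC(F)(F)Oc1ccc([C:7]#[N+:6][S-:3])o1`. The step drawn here, read from left to right, is a loss of carbon dioxide from a 1,3,4-oxathiazol-2-one to a nitrile sulfide. C7-O5 and S3-C8 are the two bonds that break, and no pair of atoms that stands apart in the reactant is joined in the products. The reactant is one neutral molecule built on a five-membered ring whose atoms run S3, C8, O5, C7, N6 and back to S3. C8 is the carbonyl carbon of that ring: it carries an unlabelled oxygen by a double bond and has O5 and S3 as its ring neighbours. C7 lies between O5 and N6, with a double bond to N6 in the drawn form. Its remaining substituent is a furan ring, attached through a carbon next to the furan oxygen; the other carbon next to that oxygen bears a trifluoromethoxy group. S3 has two neighbours, C8 and N6. With the two breaks, the ring splits into two fragments. One product is carbon dioxide, a neutral molecule of three atoms in which C8 carries one double bond to O5 and one to its carbonyl oxygen. C8-O5 rises to a double bond. The other product holds the furan-bearing part as an open chain: the furan carbon is bonded to C7, C7 to N6, and N6 to S3. C7-N6 is drawn there as a triple bond. N6 carries a formal positive charge, and S3, now bonded to one atom, carries a formal negative charge. Each reaction energy is taken between the separate, relaxed molecules of the two sides; the energies are electronic, in the gas phase; only the level of the energy changes: the geometries are those of B3LYP-D3(BJ)/def2-SVP. This step's reaction energy reads 13.3 kcal/mol at B3LYP-D3(BJ)/def2-SVP and 22.2 kcal/mol at ωB97M-V/def2-TZVP, a shift of +8.9 kcal/mol. In this class, with 261 steps counted, the median shift is +7.5 kcal/mol and eight of ten fall between +6.1 kcal/mol and +9.0 kcal/mol; among those counted, this step lies inside that span. For a further step of this class, add 7.5 kcal/mol to the value at B3LYP-D3(BJ)/def2-SVP, and the result estimates its reaction energy at ωB97M-V/def2-TZVP, usually to within 1.5 kcal/mol, that span's farthest reach from its median; it is the shift's spread that the margin measures: how near either level comes to the true value is another matter. This step by the rule: 13.3 kcal/mol plus 7.5 kcal/mol comes to 20.8 kcal/mol; at ωB97M-V/def2-TZVP the calculation gives 22.2 kcal/mol; the difference, 1.4 kcal/mol, is inside the margin.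

How often such an estimate holds was counted on some computed cases of the class; for further cases it may hold less often.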